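How high is the barrier of the step drawn here, and how far does that number differ from level to level?

As drawn, the step is `CC(C)O[C:2]1=[C:3](C)[C@H:9]2CC[C@@H:7]1[C:1]2=[O:8]>>CC(C)O[C:2]1=[CH:7]CC[CH:9]=[C:3]1C.[C-:1]#[O+:8]`, and the labels show which groups sit at the reacting atoms. The carbonyl carbon C1, double-bonded to O8, forms a one-carbon bridge between the bridgehead carbons C7 and C9. C7 is joined to C2, which bears the isopropoxy group. C9 is joined to C3, which bears the methyl group. C2 and C3 share a double bond, and a chain of two methylene groups links C7 to C9 on the other side of the six-membered ring.

Both C7-C1 and C9-C1 break, C1-O8 rises to a triple bond, and C1 leaves with O8 as a molecule of its own. In the six-membered ring, C7-C2 rises to a double bond, C3-C9 rises to a double bond, and C2-C3 drops to a single bond. As drawn, from left to right, this step is a cheletropic loss of carbon monoxide from a cyclic ketone to a diene.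

The saddle point and the minima on both sides were optimised at B3LYP-D3(BJ)/def2-SVP, the geometry's own level, and every other level is a single point on those geometries. Throughout, the setting, unless another is named: electronic energy, B3LYP-D3(BJ)/def2-SVP, the gas phase, with a barrier measured from the reactant at its lowest located minimum. Two questions stand open. What does each other level do to the barrier of this saddle point? And what number does each level then give?

With the functional kept and the basis set exchanged, from B3LYP-D3(BJ)/def2-SVP to B3LYP-D3(BJ)/6-31G(d)//B3LYP-D3(BJ)/def2-SVP the barrier, counted from the reactant at its lowest located minimum, falls by 1.2 kcal/mol; both barriers are in electronic energy in the gas phase. In the second exchange of basis set, from B3LYP-D3(BJ)/def2-SVP to B3LYP-D3(BJ)/def2-TZVP//B3LYP-D3(BJ)/def2-SVP the barrier, counted from the reactant at its lowest located minimum, falls by 2.5 kcal/mol; both barriers are in electronic energy in the gas phase. Now another functional takes over, with the basis set of the geometry's own level, and from B3LYP-D3(BJ)/def2-SVP to ωB97X-D/def2-SVP//B3LYP-D3(BJ)/def2-SVP the barrier, counted from the reactant at its lowest located minimum, rises by 8.1 kcal/mol; both barriers are in electronic energy in the gas phase. The last single point keeps that functional and exchanges the basis set as well, and from B3LYP-D3(BJ)/def2-SVP to ωB97X-D/def2-TZVP//B3LYP-D3(BJ)/def2-SVP the barrier, counted from the reactant at its lowest located minimum, rises by 5.8 kcal/mol; both barriers are in electronic energy in the gas phase.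

For the barriers themselves, the geometry's own level stands at the head of the same order, and one set of structures, the saddle point and the minima on both sides as optimised at B3LYP-D3(BJ)/def2-SVP, gives a barrier in electronic energy above the reactant at its lowest located minimum in the gas phase of 34.2 kcal/mol at B3LYP-D3(BJ)/def2-SVP, 33.0 kcal/mol at B3LYP-D3(BJ)/6-31G(d), 31.7 kcal/mol at B3LYP-D3(BJ)/def2-TZVP, 42.3 kcal/mol at ωB97X-D/def2-SVP and 40.0 kcal/mol at ωB97X-D/def2-TZVP.

There remains the energy between the two sides, with the ketone on the left and the two separate products on the right. The series opens with a 10.1 kcal/mol reaction energy between the separate, relaxed molecules of the two sides, in electronic energy at B3LYP-D3(BJ)/def2-SVP in the gas phase. Beside it stands a 10.3 kcal/mol reaction energy between the separate, relaxed molecules of the two sides, in electronic energy at B3LYP-D3(BJ)/6-31G(d)//B3LYP-D3(BJ)/def2-SVP in the gas phase. The second exchange of basis set brings a 4.4 kcal/mol reaction energy between the separate, relaxed molecules of the two sides, in electronic energy at B3LYP-D3(BJ)/def2-TZVP//B3LYP-D3(BJ)/def2-SVP in the gas phase. The other functional brings a 14.2 kcal/mol reaction energy between the separate, relaxed molecules of the two sides, in electronic energy at ωB97X-D/def2-SVP//B3LYP-D3(BJ)/def2-SVP in the gas phase. Its single point with the exchanged basis set closes the series with a 9.2 kcal/mol reaction energy between the separate, relaxed molecules of the two sides, in electronic energy at ωB97X-D/def2-TZVP//B3LYP-D3(BJ)/def2-SVP in the gas phase.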